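Let us put the step on the board and read it slowly: `O(C)c1cc(N)c(cc1C(NC[C@@H]1C[C@@H]2CCCC[N:1]2C1)=O)Cl.C[CH2:5][Br:6]>>COc1cc(N)c(Cl)cc1C(=O)NC[C@@H]1C[C@@H]2CCCC[N@+:1]2([CH2:5]C)C1.[Br-:6]`. We begin with the neighbours of the reacting atoms. N1 carries three carbons and no hydrogen. The substrate is built on a five-membered ring fused to a six-membered ring. The five-membered ring carries a methylene group that links it to an amide nitrogen, and the amide carbonyl stands on a benzene ring with methoxy, amino and chloro groups. Of the three nitrogens in the substrate, the drawing engages N1, a ring-fusion atom. On the other partner, C5 bears Br6, a methyl group and two hydrogens.

In kind, the step is a halide displacement at carbon by a tertiary amine. N1-C5 forms and C5-Br6 breaks. No other bond changes in the drawing, and the benzene ring and the amide look the same on both sides of the arrow. In the product N1 bears four carbons and a formal positive charge, and Br6 is bromide. C5 has four neighbours on both sides, with N1 in the place of Br6.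

What do we want to know? At the transition state, how far is N1 from C5, and how far is C5 from Br6? Two lengths give us a scale: a C5-Br6 distance of 1.96 Å in the path's first minimum, and an N1-C5 distance of 1.52 Å at the product end of the path. Between those pictures we find an N1-C5 length of 2.08 Å and C5-Br6 at 2.49 Å in the transition structure.

How much bonding does each of the two contacts carry in that picture? One convention comes in here: GFN2-xTB provided charges and Wiberg bond orders. We read a bond order of 0.31 for N1-C5 in the transition structure and a bond order of 0.56 for C5-Br6.

How do the three reacting atoms line up? The optimised structure shows N1-C5-Br6 at 160° at the transition state.

Which partner gives charge, and which receives it? In the calculation, the substrate has given up charge at the saddle point, and the bromoethane has taken up charge at the saddle point.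

That leaves the height of the step, and we fix our ground rules for it: the zero is the complex of both partners, with gas-phase free energy (low modes after Grimme, at 298 K and 1 atm), except where stated. The neural network potential OrbMol v2 yielded the energies and structures. For this step the computation yields a barrier of 27.4 kcal/mol. A single starting conformer underlies the barrier. The potential was fitted to ωB97M-V with def2-TZVPD.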